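`C/[C:6]([N:7]=[N+:3]=[N-:4])=[N:9]\c1ccc(-c2ccc(F)cc2)cc1`

Notes for later, on one saddle point and the several numbers that get called its barrier.

Start with the drawing. C6 carries three things: a methyl group, the azide chain through N7, and a double bond to N9. N9 in turn carries the aryl group, a phenyl ring with a second, fluorine-bearing phenyl ring at its para position. The azide chain runs N7, N3, N4, with the formal positive charge on N3 and the formal negative charge on the terminal N4. So N4 and N9 are the two ends of one open chain that passes through N3, N7 and C6, and a bond between those ends closes a ring.

The reaction as drawn is `C/[C:6]([N:7]=[N+:3]=[N-:4])=[N:9]\c1ccc(-c2ccc(F)cc2)cc1>>C[c:6]1[n:7][n:3][n:4][n:9]1-c1ccc(-c2ccc(F)cc2)cc1`.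

As drawn, from left to right, this step is an azide-tetrazole ring closure.

The product ring as drawn has five atoms, one carbon and four nitrogens, with the methyl group and the aryl group as its substituents. One bond is new: N9-N4 forms. C6-N7, N9-C6, N7-N3 and N3-N4 remain as connections, and their orders change.

What I want to pin down: how high is the saddle point between these two minima? Once there is a number, what exactly is it a number of? How far does it move when the energies are evaluated again on the same geometries by other methods? And what happens to it once a continuum surrounds the molecule?

A convention has to come ahead of any number: the level is ωB97M-V/def2-TZVP//B3LYP-D3(BJ)/def2-SVP in the gas phase and the energies are given in electronic energy, unless something else is named; a barrier is counted from the minimum at the reactant end of the path.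

For this ring closure, the calculation gives a 14.9 kcal/mol barrier in electronic energy above the minimum at the reactant end of the path at ωB97M-V/def2-TZVP//B3LYP-D3(BJ)/def2-SVP in the gas phase.

Now keep the structures fixed and change only the evaluation of their energies.

The barrier in electronic energy above the minimum at the reactant end of the path in the gas phase, always with the saddle point and the minima on both sides as optimised at B3LYP-D3(BJ)/def2-SVP, comes to 14.1 kcal/mol at B3LYP-D3(BJ)/def2-SVP, 14.5 kcal/mol at B3LYP-D3(BJ)/def2-TZVP, 16.7 kcal/mol at M06-2X/6-311+G(d,p) and 14.9 kcal/mol at ωB97M-V/def2-TZVP.

Each of these can be set against the level that produced the geometries.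

For this saddle point, in electronic energy in the gas phase, the change from B3LYP-D3(BJ)/def2-SVP to B3LYP-D3(BJ)/def2-TZVP//B3LYP-D3(BJ)/def2-SVP moves the barrier, counted from the minimum at the reactant end of the path, by 0.4 kcal/mol, which counts as about the same.

For the same saddle point, in electronic energy in the gas phase, the change from B3LYP-D3(BJ)/def2-SVP to M06-2X/6-311+G(d,p)//B3LYP-D3(BJ)/def2-SVP raises the barrier, counted from the minimum at the reactant end of the path, by 2.5 kcal/mol.

The continuum models come last, four of them, each applied to the same structures.

With the azide and its saddle point, going from the gas phase to a conductor-like polarizable continuum model of acetonitrile at B3LYP-D3(BJ)/def2-SVP, in electronic energy, moves the barrier, counted from the minimum at the reactant end of the path, by 0.6 kcal/mol, which counts as about the same.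

For the same pair of structures, going from the gas phase to the SMD (solvation model based on density) continuum model of acetonitrile at B3LYP-D3(BJ)/def2-SVP, in electronic energy, lowers the barrier, counted from the minimum at the reactant end of the path, by 1.3 kcal/mol.

The next medium brings one more pair of entries: going from the gas phase to a conductor-like polarizable continuum model of toluene at B3LYP-D3(BJ)/def2-SVP, in electronic energy, moves the barrier, counted from the minimum at the reactant end of the path, by 0.3 kcal/mol, which counts as about the same.

Its partner entry for the same structures is this: going from the gas phase to the SMD (solvation model based on density) continuum model of toluene at B3LYP-D3(BJ)/def2-SVP, in electronic energy, moves the barrier, counted from the minimum at the reactant end of the path, by 1.0 kcal/mol, which counts as about the same.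

That leaves the other end of the path, the closed ring `Cc1nnnn1-c1ccc(-c2ccc(F)cc2)cc1`.

The step has a -11.7 kcal/mol reaction energy in electronic energy between the minima at the two ends of the path at B3LYP-D3(BJ)/def2-SVP in the gas phase.

The step shows a -18.0 kcal/mol reaction energy in electronic energy between the minima at the two ends of the path at ωB97M-V/def2-TZVP//B3LYP-D3(BJ)/def2-SVP in the gas phase.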